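`C[N:9]1[C:1](=O)[CH2:5]/[C:3]1=C\N`

The bonds at stake are C5-C3, N9-C1, C5-C1 and N9-C3, all four in this reaction: `C[N:9]1[C:1](=O)[CH2:5]/[C:3]1=C\N>>O=[C:1]=[CH2:5].C[N:9]=[C:3]=CN`. This step is classed by the bonds that change in it: a carbon-carbon bond breaks, a carbon-nitrogen bond breaks, a carbon-carbon single bond becomes a double bond and a carbon-nitrogen single bond becomes a double bond; the other members are steps that start from one molecule, taken from two public data sets and computed anew, that share this pattern. For the class it counts which bonds change and which of them share an atom, nothing else in the molecule; no member has more than 9 non-hydrogen atoms.

What is the starting molecule? It is a four-membered lactam, its ring made of N9, C1, C5 and C3 and closed by single bonds.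

What do those four atoms bear? N9 bears a methyl group. C1 is the carbonyl carbon of the amide, with its oxygen doubly bonded. C5 is a methylene carbon with two hydrogens. C3 carries a double bond out of the ring to a carbon that bears an amino group and one hydrogen.

Which bonds are lost? C5-C3 breaks, and N9-C1, the amide bond of the ring, breaks. These two stand on opposite sides of the ring and share no atom.

What becomes of the other two ring bonds, and what comes out? C5-C1 rises to a double bond, and N9-C3 rises to a double bond. The ring is gone and two molecules stand in its place. One is ketene, with C1 now doubly bonded to both oxygen and C5. The other is a ketenimine, with C3 now doubly bonded to N9 and to the carbon that holds the amino group.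

The two barriers told here count from the minimum at the reactant end of the path; in this class one molecule passes through the saddle point; all at B3LYP-D3(BJ)/def2-SVP in the gas phase, the geometries and harmonic frequencies too. A barrier with zero-point energy is the electronic barrier plus the change in the energy that vibrations retain at absolute zero. With zero-point energy the barrier of this step reads 70.9 kcal/mol, in electronic energy 74.3 kcal/mol: they differ by the correction, -3.4 kcal/mol. 77 steps of the class are counted: their median correction is -3.1 kcal/mol, and four of five run from -3.9 kcal/mol to -1.9 kcal/mol; this step's correction lies inside that range. Taking 3.1 kcal/mol off the electronic barrier of each of these steps gave the one with zero-point energy to within 1.2 kcal/mol in at least four cases in five: the margin to keep. On this step the rule predicts 71.2 kcal/mol, the calculation finds 70.9 kcal/mol, 0.3 kcal/mol away, inside the margin.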